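`CC(=O)C[S:7]C.C1CC1[CH2:8][Cl:5]`

As drawn, the sulfur S7 carries a methyl group on one side and, on the other, a methylene group joined to a ketone carbonyl. The carbon C8 is a methylene carbon that bears a three-membered carbon ring and the chlorine Cl5. The reaction as drawn is `CC(=O)C[S:7]C.C1CC1[CH2:8][Cl:5]>>CC(=O)C[S@+:7](C)[CH2:8]C1CC1.[Cl-:5]`. The step drawn here, read from left to right, is a bimolecular alkylation of a sulfide by an alkyl halide to a sulfonium salt. One bond forms, S7-C8, and one breaks, C8-Cl5. In the drawn product S7 has three carbon neighbours and a formal positive charge, and Cl5 stands alone as chloride.

The forecaster assumed that the ketone would only mildly weaken the lone pair on S7. The forecaster judged the barrier from the pairing of a neutral sulfide with a primary chloride, and it expected the ring on C8 to lower that barrier relative to a plain primary alkyl chloride. The forecaster expected the carbon-chlorine bond to change earlier than the sulfur-carbon bond, since a neutral nucleophile would be creating charge separation and the chlorine would leave as an anion. The forecaster concluded that the transition state would be late. The forecaster argued that a single transition state would carry both bond changes, and it expected one smooth stage along the path.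

Unless something else is named, an energy here is an electronic energy at B3LYP-D3(BJ)/ma-def2-SVP (with p functions on hydrogen) in a conductor-like polarizable continuum model of acetonitrile, and a barrier is counted from the complex of the two partners; the geometries were optimised in that medium too. Bond orders are Wiberg bond orders in the IAO basis and charges are IAO charges.

The atoms to watch on the climb are S7, C8 and Cl5. 26% into the stretch of the path in which the bonds change, the electronic energy at B3LYP-D3(BJ)/ma-def2-SVP (with p functions on hydrogen) in a conductor-like polarizable continuum model of acetonitrile stands at 12.1 kcal/mol above the complex of the two partners; S7-C8 is 2.87 Å long (bond order 0.11), C8-Cl5 is 2.28 Å long (0.59).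

Where does the transition state lie? The transition state comes at 50% of the stretch of the path in which the bonds change. The blind forecast that the transition state would be late does not hold: judged by how far the bond changes have come at the transition state, 51% on average (under 40% early, over 60% late), the transition state is central; the per cent of the stretch says where it lies on the way, which is another measure.

Do the bonds change together or one after the other? The blind forecast that C8-Cl5 would change before S7-C8 along the path holds: along the path S7-C8 lags behind C8-Cl5. C8-Cl5 reaches half of its change at 35% of the stretch of the path in which the bonds change, and S7-C8 reaches half of its change at 64% of that stretch. As to the form of the path, the blind forecast that the path would run in one stage holds: along the path the bonds change in one stage.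

How high is the saddle point? The calculation gives a 24.2 kcal/mol barrier in electronic energy above the complex of the two partners at ωB97M-V/def2-TZVP//B3LYP-D3(BJ)/ma-def2-SVP (with p functions on hydrogen) in a conductor-like polarizable continuum model of acetonitrile. Beside it stands a 14.9 kcal/mol barrier in electronic energy above the complex of the two partners at B3LYP-D3(BJ)/ma-def2-SVP (with p functions on hydrogen) in a conductor-like polarizable continuum model of acetonitrile. The blind forecast of 25.0 kcal/mol for the barrier in electronic energy above the complex of the two partners at B3LYP-D3(BJ)/ma-def2-SVP (with p functions on hydrogen) in a conductor-like polarizable continuum model of acetonitrile came out 10.1 kcal/mol too high.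

Beyond the transition state, S7 and Cl5 remain the atoms to read on either side of C8. 75% into the stretch of the path in which the bonds change, the electronic energy at B3LYP-D3(BJ)/ma-def2-SVP (with p functions on hydrogen) in a conductor-like polarizable continuum model of acetonitrile stands at 11.8 kcal/mol above the complex of the two partners; S7-C8 is 2.29 Å long (bond order 0.60), C8-Cl5 is 2.86 Å long (0.10). At 75% of that stretch the path is not yet at its end: the energy there lies 16.6 kcal/mol above the minimum at the product end of the path. For the step as a whole the calculation returns a -4.8 kcal/mol reaction energy in electronic energy between the minima at the two ends of the path at B3LYP-D3(BJ)/ma-def2-SVP (with p functions on hydrogen) in a conductor-like polarizable continuum model of acetonitrile.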